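`COC(=O)C[C:9](C)([CH3:2])[Se@:7](C)=[O:6]>>COC(=O)C[C:9](C)=[CH2:2].C[Se:7][OH:6]`

`C[Se@:7](=[O:6])[C:9](C)(Cc1c(F)c(F)c(F)c(F)c1F)[CH3:2]>>C[Se:7][OH:6].C[C:9](Cc1c(F)c(F)c(F)c(F)c1F)=[CH2:2]`

Read from left to right, both reactions drawn here are of one class: each is a selenoxide syn elimination.

One group is swapped between the two structures: the methoxycarbonyl member has a methyl ester where the pentafluorophenyl member has a benzene ring bearing five fluorine atoms. Everything else in the drawings is the same, so one description of the working part serves for both. Each starting material is a selenoxide on a small carbon skeleton. Se7 carries a methyl group, the oxygen O6 on a double bond, and the carbon C9. C9 holds no hydrogen: its other three bonds go to the methyl carbon C2, to a second methyl group that takes no part, and to a methylene carbon that leads to the varied group.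

In the reaction, O6 takes H2 from C2. The new bond is H2-O6. H2-C2 breaks, and C9-Se7 breaks in the same step. C2-C9 rises to a double bond, and O6-Se7 drops to a single bond.

The methylene carbon is bonded directly to C9, and the varied group stands on that methylene carbon. The group therefore sits two bonds from C9 and is attached to none of the named atoms.

Each reaction gives two products: an alkene ending in C2, with the methylene carbon and the varied group still in place on C9, and a small selenium compound in which Se7 holds its methyl group and O6. That selenium compound is identical for both members.

A gap is called only where it is larger than 1.0 kcal/mol; the geometries come from the gas phase for both media; the barriers are given in electronic energy, all of them at B3LYP-D3(BJ)/def2-SVP; for either member a barrier is the height above the reactant at its lowest located minimum.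

In the gas phase one finds a barrier of 16.6 kcal/mol for the methoxycarbonyl member and of 18.4 kcal/mol for the pentafluorophenyl member; the gap is 1.8 kcal/mol, and the lower barrier is the methoxycarbonyl member's.

In a conductor-like polarizable continuum model of toluene the calculation gives 18.2 kcal/mol for the methoxycarbonyl member and 19.4 kcal/mol for the pentafluorophenyl member; the methoxycarbonyl member's is the lower by 1.2 kcal/mol.

From the gas phase to the conductor-like model of toluene the methoxycarbonyl member's barrier moves by +1.6 kcal/mol and the pentafluorophenyl member's by +1.0 kcal/mol; taken as the pentafluorophenyl member's barrier less the methoxycarbonyl member's, the gap is +1.8 kcal/mol in the gas phase and +1.2 kcal/mol in the conductor-like model of toluene, a move of 0.6 kcal/mol.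

Among 76 counted pairs that 74 reactions of the class form, a gap moves by 0.4 kcal/mol in the median where a barrier moves by 0.9 kcal/mol (sizes alone), and by 0.6 kcal/mol or less in eight pairs of ten; 50 of the pairs have a gap that is called in the gas phase: in the conductor-like model of toluene the order is kept in 44 of these, turned round in none and too close to call in 6; this pair is one of those counted.

If a further pair of this class is in question, the gap in the conductor-like model of toluene is usually found within 0.6 kcal/mol of the gap in the gas phase; the barriers themselves move at least twice as far: 0.9 kcal/mol in the median against 0.4 kcal/mol; these numbers leave aside how near the continuum model comes to the truth.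

The gap of this pair moves by 0.6 kcal/mol, which lies within the 0.6 kcal/mol that covers eight cases of ten; the methoxycarbonyl member has the lower barrier in the gas phase and in the conductor-like model of toluene alike: the order holds.

How often such an estimate holds was counted on some computed cases of the class; for further cases it may hold less often.

The gas-phase barriers are better taken from ωB97M-V/def2-TZVP, which on the same geometries gives 24.4 kcal/mol for the methoxycarbonyl member and 25.6 kcal/mol for the pentafluorophenyl member.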